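The bonds to be made and broken are read from the labelled atoms of the reaction `O=[c:9]1[o:7][c:5](-c2ccccn2)[n:4][s:8]1>>O=[C:9]=[O:7].c1ccc([C:5]#[N+:4][S-:8])nc1`. As drawn, from left to right, this step is a loss of carbon dioxide from a 1,3,4-oxathiazol-2-one to a nitrile sulfide. C5-O7 and S8-C9 break, and no pair of atoms that stands apart on the left is joined on the right. The reactant is a five-membered ring of the atoms C9, O7, C5, N4 and S8, taken in that order, with S8 joined back to C9. C9 is a carbonyl carbon: it carries an exocyclic oxygen by a double bond and has single bonds to O7 and S8. C5 is joined to O7 by a single bond and to N4 by a double bond, and it bears a pyridine ring, attached through the pyridine carbon next to the pyridine nitrogen. N4 has a single bond to S8, and the reactant carries no formal charge. The product side holds two separate molecules. One is carbon dioxide, in which C9 is bonded to the exocyclic oxygen and to O7, and C9-O7 rises to a double bond. The other is the nitrile sulfide, in which C5-N4 rises to a triple bond. N4 carries a formal positive charge there, and S8, now bonded to N4 alone, carries a formal negative charge. Both levels are run on one set of geometries, from B3LYP-D3(BJ)/def2-SVP; reaction energies are differences between the separate, relaxed molecules of the two sides; the comparison is of electronic energies in the gas phase. This step's reaction energy reads 14.2 kcal/mol at B3LYP-D3(BJ)/def2-SVP and 22.0 kcal/mol at ωB97M-V/def2-TZVP: a shift of +7.8 kcal/mol. Over 261 counted steps of this class, the shift has its median at +7.5 kcal/mol; +6.1 kcal/mol to +9.0 kcal/mol holds eight of ten; this step, one of those counted, lies inside that span. For a further step of this class, its reaction energy at B3LYP-D3(BJ)/def2-SVP plus 7.5 kcal/mol stands for the one at ωB97M-V/def2-TZVP, usually to within 1.5 kcal/mol (how far that span reaches from its median); the margin is on the shift between the two levels alone, not on how accurate either level is. For this step the rule yields 14.2 kcal/mol plus 7.5 kcal/mol, that is 21.7 kcal/mol, against 22.0 kcal/mol at ωB97M-V/def2-TZVP, 0.3 kcal/mol away, inside the margin.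

How often such an estimate holds was counted on some computed cases of the class; for further cases it may hold less often.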